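Given `O=[c:2]1[o:9][c:4](-c2ccc(-c3ccoc3)cc2)[n:5][s:1]1>>O=[C:2]=[O:9].c1cc(-c2ccc([C:4]#[N+:5][S-:1])cc2)co1`, what becomes of C4-O9 and S1-C2, and what of C4-N5 and C2-O9?

As drawn, from left to right, this step is a loss of carbon dioxide from a 1,3,4-oxathiazol-2-one to a nitrile sulfide.

Two bonds break, C4-O9 and S1-C2, and both lie in the same five-membered ring. Go round that ring: S1 is bonded to C2, C2 to O9, O9 to C4, C4 to N5, and N5 back to S1. C2 also carries an exocyclic oxygen, drawn with a double bond, so its three neighbours in the reactant are S1, O9 and that oxygen. O9 is the ring oxygen between the two carbons C2 and C4. C4 is the ring carbon that bears the substituent: a benzene ring, attached directly, whose opposite position carries a furan ring. The furan is joined through a carbon one atom removed from its own oxygen. N5 and S1 bear no substituent. Neither the benzene ring nor the furan ring has a labelled atom.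

No new bond forms between atoms that start apart. The breaks at C4-O9 and S1-C2 cut the ring into two pieces, and C2 and O9 leave with the exocyclic oxygen as one molecule. In it C2-O9 rises to a double bond, and C2 bears two oxygens and nothing else. The other piece holds C4, N5 and S1 as an open chain, with the sulfur-nitrogen bond intact. C4-N5 is a triple bond there, N5 bears a formal positive charge, S1 is the terminal atom with a formal negative charge, and C4 still bears the benzene ring with its furan.

Barriers from the reactant at its lowest located minimum, in electronic energy, in the gas phase, on geometries optimised at B3LYP-D3(BJ)/def2-SVP.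

This step's barrier reads 33.6 kcal/mol at B3LYP-D3(BJ)/def2-SVP and 32.9 kcal/mol at B3LYP-D3(BJ)/def2-TZVP, a move by -0.7 kcal/mol.

Over 97 steps of the class, computed alike, that change has a median of -0.6 kcal/mol; its middle eight tenths run from -0.8 kcal/mol to -0.3 kcal/mol: this step lies inside that span.

In eight of ten or more of these steps the class's median, added to the barrier at B3LYP-D3(BJ)/def2-SVP, gave the barrier at B3LYP-D3(BJ)/def2-TZVP to within 0.3 kcal/mol: on a next step of the class computed alike allow for that much.

On this step itself 33.6 kcal/mol with the median added gives 33.0 kcal/mol, 0.1 kcal/mol from the 32.9 kcal/mol at B3LYP-D3(BJ)/def2-TZVP: within that allowance. B3LYP-D3(BJ)/def2-TZVP puts this step's barrier too low: on the same geometries ωB97M-V/def2-TZVP gives 41.2 kcal/mol.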